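The bonds to make and break lie between the labelled atoms of `CC(=O)N(C)[C:6](/[CH:5]=[CH:1]\[CH:2]=[CH2:4])=[C:3]=O>>CC(=O)N(C)[C:6]1=[CH:5][CH:1]=[CH:2][CH2:4][C:3]1=O`. The step drawn here, read from left to right, is a six-electron ring closure of a dienylketene to a cyclohexa-2,4-dienone. One bond forms, C3-C4, and as drawn no bond breaks. On the left stands an open-chain ketene: C3 carries the oxygen by a double bond and is doubly bound to C6 as well. From C6 the chain runs through C5, C1 and C2 to the methylene end C4, with double bonds drawn at C5-C1 and C2-C4. Across C5-C1 the drawing puts C6 and C2 cis. C6 also bears a nitrogen, and that nitrogen holds a methyl group and an acetyl group. On the right stands a six-membered cyclic ketone. The new bond joins the ketene carbon C3 to the methylene carbon C4, and this closes the ring. C3-C6 drops to a single bond, which makes C3 the ketone carbon of the ring. C6-C5 rises to a double bond, C5-C1 drops to a single bond, C1-C2 rises to a double bond, and C2-C4 drops to a single bond. C4 is now a ring methylene between C2 and C3. The geometries come from B3LYP-D3(BJ)/def2-SVP and stay the same at both levels; reaction energies are differences between the reactant and the product, each at its lowest located minimum; electronic energies in the gas phase are used throughout. For this step the calculation gives a reaction energy of -28.9 kcal/mol at M06-2X/def2-TZVP and of -30.4 kcal/mol at ωB97M-V/def2-TZVP, a shift of -1.5 kcal/mol. Among the 127 steps counted for this class, the shift has its median at -2.3 kcal/mol; -3.1 kcal/mol to -1.8 kcal/mol holds eight of ten; among those counted, this step lies over that span. With a further step of this class in hand, the estimate of the reaction energy at ωB97M-V/def2-TZVP is the value at M06-2X/def2-TZVP less 2.3 kcal/mol, with a margin of 0.8 kcal/mol, that span's farthest reach from its median; the margin tells how well the one level can stand in for the other in this class, not how accurate either is. Worked on this step, -28.9 kcal/mol less 2.3 kcal/mol makes -31.2 kcal/mol, where ωB97M-V/def2-TZVP gives -30.4 kcal/mol, a gap of 0.8 kcal/mol, inside the margin; since the margin is the span's longer side, a step beyond the end nearer the median can still lie inside it.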